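`C[C:8](=[S:6])[O:7][c:2]1ccccc1-c1ccc(Cl)cc1`

Reading this as a synthetic chemist, I start with the drawing. A methyl group and a sulfur atom, S6, sit on C8, and C8 is double-bonded to S6. The third neighbour of C8 is O7, and O7 links that carbon to C2 of a benzene ring. The ring carbon next to C2 carries a second benzene ring, and that second ring has a chlorine opposite its link. Drawn out, the step runs `C[C:8](=[S:6])[O:7][c:2]1ccccc1-c1ccc(Cl)cc1>>C[C:8]([S:6][c:2]1ccccc1-c1ccc(Cl)cc1)=[O:7]`. The step drawn here, read from left to right, is a 1,3 shift of an aryl group from oxygen to sulfur in O-aryl thiono compounds.

Reading the two drawings side by side, C2-S6 forms and C2-O7 breaks. Within the group on the other side of those bonds, O7-C8 rises to a double bond and C8-S6 drops to a single bond. The methyl group stays on C8 throughout, and both benzene rings come through as drawn.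

Anyone planning around this step has three plain questions. How high is the climb to the saddle point? From which starting point is that height counted? And how far does the figure move when the same structures are scored with another method?

The setting, unless another is named: electronic energy, ωB97M-V/def2-TZVP//B3LYP-D3(BJ)/def2-SVP, the gas phase, with a barrier measured from the reactant at its lowest located minimum. For the height of the saddle point, the calculation has a 44.3 kcal/mol barrier in electronic energy above the reactant at its lowest located minimum at ωB97M-V/def2-TZVP//B3LYP-D3(BJ)/def2-SVP in the gas phase.

One molecule goes in, so there are no separated partners to count from. The minimum at the reactant end of the path is a starting point of its own. Counted that way, the step shows a 44.3 kcal/mol barrier in electronic energy above the minimum at the reactant end of the path at ωB97M-V/def2-TZVP//B3LYP-D3(BJ)/def2-SVP in the gas phase.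

Now the scoring method. With the saddle point and the minima on both sides kept as optimised at B3LYP-D3(BJ)/def2-SVP, the barrier in electronic energy above the reactant at its lowest located minimum in the gas phase comes to 42.1 kcal/mol at B3LYP-D3(BJ)/def2-SVP, 40.1 kcal/mol at B3LYP-D3(BJ)/def2-TZVP, 43.1 kcal/mol at PBE0-D3(BJ)/def2-SVP and 44.3 kcal/mol at ωB97M-V/def2-TZVP. One of these figures can also be set directly against the method that produced the structures. With B3LYP-D3(BJ)/def2-SVP as the reference, B3LYP-D3(BJ)/def2-TZVP//B3LYP-D3(BJ)/def2-SVP gives a barrier, counted from the reactant at its lowest located minimum, that is 2.0 kcal/mol lower, in electronic energy in the gas phase.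

Last comes where the step leads. The step has a -10.7 kcal/mol reaction energy in electronic energy between the minima at the two ends of the path at ωB97M-V/def2-TZVP//B3LYP-D3(BJ)/def2-SVP in the gas phase. The calculation also reports a -9.2 kcal/mol reaction energy in electronic energy between the minima at the two ends of the path at B3LYP-D3(BJ)/def2-SVP in the gas phase.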